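`C[C@H:1]1[S:4][CH:7]=[C:5]1C(F)F>>C/[CH:1]=[C:5](\C(F)F)[CH:7]=[S:4]`

`COc1ccc([C:5]2=[CH:7][S:4][C@@H:1]2C)cc1>>COc1ccc(/[C:5]([CH:7]=[S:4])=[CH:1]\C)cc1`

Taken from left to right as drawn, each of the two reactions is a four-electron ring opening of a 2H-thiete.

What stays the same in both reactions is the frame: on the left-hand side a four-membered ring of C1, S4, C7 and C5, with a methyl group on C1 and sulfur as S4, and on the right-hand side an open chain in the atom order S4, C7, C5, C1, ending in that methyl group. The two members share the same bond changes, read here once for both. S4-C1 breaks, and the ring is gone. S4-C7 rises to a double bond. C5-C1 rises to a double bond. C7-C5 drops to a single bond. The one group that is changed is the group on C5: the difluoromethyl member has a difluoromethyl group there, and the 4-methoxyphenyl member has a 4-methoxyphenyl group. On the left-hand side this group sits directly on C5, a ring atom whose bonds change, beside C1 and C7. On the right-hand side it sits on that same atom, in the middle of the chain. In the 4-methoxyphenyl member the methoxy group stands on the benzene ring opposite the point of attachment to C5.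

Lower means more negative or less positive, and a lower member is named only where the two differ by more than 1.0 kcal/mol; the four numbers rest on the structures optimised at B3LYP-D3(BJ)/def2-SVP, on which the harmonic frequencies are computed at the same level; what is compared throughout is the reaction energy at B3LYP-D3(BJ)/def2-SVP in the gas phase; either member's reaction energy is a difference between the reactant and the product, each at its lowest located minimum: right-hand side less left-hand side; zero-point correction means adding, for each molecule, the energy that its harmonic vibrations keep at absolute zero.

In electronic energy the difluoromethyl member shows a reaction energy of -7.4 kcal/mol, the 4-methoxyphenyl member one of -4.3 kcal/mol; the difluoromethyl member's reaction energy is the lower of the two, by 3.1 kcal/mol.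

Taken in the zero-point-corrected energy, the reaction energy is -7.7 kcal/mol in the difluoromethyl member's case and -4.8 kcal/mol in the 4-methoxyphenyl member's: the difluoromethyl member is lower in reaction energy by 2.9 kcal/mol.

Subtracting the difluoromethyl member's reaction energy from the 4-methoxyphenyl member's gives the energy of a formal exchange: the 4-methoxyphenyl member's reaction forwards, the difluoromethyl member's backwards.

The step from electronic energy to the zero-point-corrected energy changes the reaction energy of the difluoromethyl member by -0.3 kcal/mol and that of the 4-methoxyphenyl member by -0.5 kcal/mol; the difference between the two changes by 0.2 kcal/mol, from +3.1 kcal/mol to +2.9 kcal/mol.

For this class the count runs over 87 pairs, which draw on 82 reactions: a reaction energy shifts by 0.1 kcal/mol in the median, a difference by 0.1 kcal/mol (sizes only); eight in ten differences change by 0.3 kcal/mol at most; a lower member is named in electronic energy in 64 pairs; in the zero-point-corrected energy that member stays lower in 64, gives way in none, and the call is too close in none; the pairs counted for the class include this pair.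

On a further pair from this class, carry the difference in electronic energy over unchanged; eight times out of ten the difference in the zero-point-corrected energy lies within 0.3 kcal/mol of that; the lower member stays the lower in 64 of 64 pairs that can be ranked; in this class one reaction energy alone shifts no more than a difference changes: 0.1 kcal/mol against 0.1 kcal/mol in the median; whether the harmonic treatment is right in itself, these counts do not say.

Carried over unchanged, this pair's difference would be off by 0.2 kcal/mol, within the 0.3 kcal/mol allowed; the ranking is the same both times: the difluoromethyl member lies lower in electronic energy and in the zero-point-corrected energy.

How often such an estimate holds was counted on some computed cases of the class; for further cases it may hold less often.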